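Let us start with what the drawing tells us. The reactant is `C/[C:5](N)=[C:7](/N)[O:3][CH:6]=O`. C5 and C7 are joined by a double bond. C5 carries a methyl group and an amino group; C7 carries a second amino group and the oxygen O3. O3 in turn holds the formyl carbon C6, which has its own hydrogen and its own doubly bonded oxygen. We are looking at a formate ester whose oxygen sits on an alkene carbon.

Now the product, `C[C@:5](N)([CH:6]=O)[C:7](N)=[O:3]`. The formyl group has moved from oxygen to carbon. C5-C6 forms, and C6-O3 breaks. C7-O3 rises to a double bond, and C7 ends up as the carbon of a primary amide. C7-C5 drops to a single bond, and C5 becomes a carbon with four different groups: methyl, amino, formyl and the amide carbon.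

Count the atoms that take part: C6, O3, C7, C5. At the saddle point these reacting atoms form a ring of four atoms, with C6 held between the oxygen it leaves and the carbon it goes to.

That leaves us with questions. How high is the climb for such a shift of the formyl group? And how much does the number move when we keep the geometries and change the level? A word on bookkeeping before any energy goes on the board: what follows is electronic energy at B3LYP-D3(BJ)/def2-SVP in the gas phase wherever nothing else is named, with each barrier counted from the minimum at the reactant end of the path.

For the climb at the geometry's own level, the calculation gives a 35.3 kcal/mol barrier in electronic energy above the minimum at the reactant end of the path at B3LYP-D3(BJ)/def2-SVP in the gas phase. Where does the path end? The calculation gives a -18.8 kcal/mol reaction energy in electronic energy between the minima at the two ends of the path at B3LYP-D3(BJ)/def2-SVP in the gas phase.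

Now we go through the other levels, one after another, as single points. We begin with the one whose result for the climb is a 37.0 kcal/mol barrier in electronic energy above the minimum at the reactant end of the path at M06-2X/def2-TZVP//B3LYP-D3(BJ)/def2-SVP in the gas phase. Set against our starting number, in electronic energy in the gas phase, the change from B3LYP-D3(BJ)/def2-SVP to M06-2X/def2-TZVP//B3LYP-D3(BJ)/def2-SVP raises the barrier, counted from the minimum at the reactant end of the path, by 1.7 kcal/mol. For the two ends of the path the calculation gives a -17.9 kcal/mol reaction energy in electronic energy between the minima at the two ends of the path at M06-2X/def2-TZVP//B3LYP-D3(BJ)/def2-SVP in the gas phase.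

Then the remaining level, where we write down a 35.1 kcal/mol barrier in electronic energy above the minimum at the reactant end of the path at ωB97M-V/def2-TZVP//B3LYP-D3(BJ)/def2-SVP in the gas phase. For the two ends the calculation gives a -20.6 kcal/mol reaction energy in electronic energy between the minima at the two ends of the path at ωB97M-V/def2-TZVP//B3LYP-D3(BJ)/def2-SVP in the gas phase. As for the comparison with where we began, in electronic energy in the gas phase, the change from B3LYP-D3(BJ)/def2-SVP to ωB97M-V/def2-TZVP//B3LYP-D3(BJ)/def2-SVP moves the barrier, counted from the minimum at the reactant end of the path, by 0.1 kcal/mol, which counts as about the same.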